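How high is the barrier of the step `Cl[C:8][CH2:4]c1ccc(Br)cc1>>Cl/[CH:8]=[CH:4]/c1ccc(Br)cc1`, and where does that step end?

As drawn, from left to right, this step is a 1,2-shift of hydrogen in a singlet carbene.

The answer starts from the drawing. On the left, C8 carries the chlorine and a single bond to C4, and it has no hydrogen. C4 carries H4, a second hydrogen and the bromine-substituted benzene ring. On the right, C8 carries the chlorine and the former H4, while C4 keeps its other hydrogen and the ring. The bond H4-C8 forms and the bond H4-C4 breaks. C4-C8 rises to a double bond. The ring and the chlorine stay where they are drawn, and no other bond is made or lost.

Three questions stand open. How long are the two bonds to H4 at the saddle point? How far has each one changed? Where does that point lie between the two ends?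

By bond order is meant the Wiberg bond order in the IAO basis, by charge the IAO charge, at B3LYP-D3(BJ)/def2-SVP.

The optimised transition state has H4-C8 at 1.35 Å and H4-C4 at 1.29 Å at the transition state. Its bond orders are H4-C8 with a bond order of 0.42 and H4-C4 with a bond order of 0.48. For the change in each bond, H4-C8 stands at 41% of its change in bond order, and H4-C4 stands at 44% of its change in bond order. The link between the two carbons stands as C4-C8 with a bond order of 1.40. On the position along the path, the transition state is central, and the path runs in one stage.

What happens to the charge on the two carbons as H4 crosses between them? The calculation starts with C4 with a charge of -0.26 e at the reactant end of the path and C8 with a charge of -0.14 e. The saddle point then carries C4 with a charge of -0.12 e at the transition state and C8 with a charge of -0.29 e.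

The energies remain to be stated. The level is ωB97X-D/def2-SVP//B3LYP-D3(BJ)/def2-SVP in the gas phase and the energies are given in free energy (low modes after Grimme, 1 M), unless something else is named; a barrier is counted from the reactant at its lowest located minimum. The climb from the left side comes out as a barrier of 6.7 kcal/mol in free energy (low modes after Grimme, 1 M) above the reactant at its lowest located minimum at ωB97X-D/def2-SVP//B3LYP-D3(BJ)/def2-SVP in the gas phase. The step ends with a -61.4 kcal/mol reaction energy in free energy (low modes after Grimme, 1 M) between the separate, relaxed molecules of the two sides at ωB97X-D/def2-SVP//B3LYP-D3(BJ)/def2-SVP in the gas phase.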